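Start with the groups on the reacting atoms, which you can read straight from the drawing: `CO[C:4]1=[C:11](C)[C@@H:9]2[C:3](C)=[CH:5][C@H:10]1[C:6](=O)[O:7]2>>CO[c:4]1[cH:10][cH:5][c:3](C)[cH:9][c:11]1C.O=[C:6]=[O:7]`. The step drawn here, read from left to right, is a retro-Diels-Alder loss of carbon dioxide from the bicyclic adduct of a 2-pyrone and an alkyne.

What sits on C4? A methoxy group. C11, joined to C4 by a double bond, carries a methyl group. C3 carries the other methyl group and is joined by a double bond to C5, which bears one hydrogen. C9 and C10 each bear one hydrogen, and they are the two bridgehead carbons of the bicycle.

How are those bridgeheads linked? By three bridges of two atoms each: C11 with C4, C3 with C5, and O7 with C6. The bridge of O7 and C6 is a cyclic ester: C6 carries a carbonyl oxygen and is bonded to C10, while O7 is bonded to C9. Any two of the bridges make up a six-membered ring, and the all-carbon ring runs through C4, C11, C9, C3, C5 and C10.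

Now look at the neighbours of the two bridgeheads. C10 has C4, with its methoxy group, on one side and C5, with its hydrogen, on the other. C9 has C11 and C3 beside it, each with a methyl group.

Which bonds break? Two of them: C10-C6 and C9-O7, the links from the ester bridge to the bridgeheads. What leaves? C6 and O7 with the carbonyl oxygen, as O7-C6 rises to a double bond and C6 ends up with two double bonds to oxygen, in carbon dioxide.

And what stays behind? C10-C5, C10-C4, C3-C9 and C9-C11 gain double-bond character, and C5-C3 and C4-C11, double as drawn in the reactant, become bonds of a new benzene ring. That ring bears the methoxy group on C4, methyl groups on C11 and C3, and hydrogens on C5, C9 and C10.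

B3LYP-D3(BJ)/def2-SVP for energies, geometries and harmonic frequencies alike, an ideal gas at 298.15 K and 1 atm; in this class one molecule passes through the saddle point, and barriers count from the reactant at its lowest located minimum. A Gibbs free energy of activation adds to the electronic barrier the changes in zero-point energy, thermal enthalpy and, times minus the temperature, entropy. The barrier goes from 11.4 kcal/mol in electronic energy to 10.1 kcal/mol in free energy: by -1.3 kcal/mol. Over 163 counted reactions of the class: a median of -1.9 kcal/mol, -2.2 kcal/mol to -1.5 kcal/mol for four in five; here it lies over that range. A margin of 0.4 kcal/mol around the electronic barrier less 1.9 kcal/mol took in at least four in five of these reactions: keep it for a further reaction. 11.4 kcal/mol less 1.9 kcal/mol leaves 9.5 kcal/mol; computed: 10.1 kcal/mol; the gap, 0.6 kcal/mol, lies outside the margin.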